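`[CH2:2]=[N+:6]=[N-:5].COC[C:7]#[CH:9]>>COC[C:7]1=[CH:9][N:5]=[N:6][CH2:2]1`

`c1ccc([CH:2]=[N+:6]=[N-:5])cc1.COC[C:7]#[CH:9]>>COC[C:7]1=[CH:9][N:5]=[N:6][C@H:2]1c1ccccc1`

Read from left to right, both reactions drawn here are of one class: each is a 1,3-dipolar cycloaddition of a diazo compound to an alkyne.

One group on C2 is the single change between the two structures: the hydrogen member has a hydrogen there, and the phenyl member has a phenyl ring. The diazo partner is diazomethane in the hydrogen member and phenyldiazomethane in the phenyl member. In each, C2 is doubly bonded to the central nitrogen N6, which bears the formal positive charge, and N6 is bonded to the terminal nitrogen N5, which bears the formal negative charge. The alkyne partner is methyl propargyl ether in both members; C9 is its terminal carbon and keeps a hydrogen, while C7 bears the methoxymethyl group. In both members two bonds form, C2-C7 and N5-C9, and these close a five-membered ring of C2, C7, C9, N5 and N6. No bond breaks outright as drawn: C2-N6 drops to a single bond, and C7-C9 passes from a triple to a double bond. The varied group sits directly on C2, an atom that gains a bond. The neutral product ring has N5 and N6 doubly bonded. Its C2 is a methylene carbon in the hydrogen member and a stereocentre bearing the phenyl ring, drawn with one configuration, in the phenyl member.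

Each structure is the one optimised at B3LYP-D3(BJ)/def2-SVP, whatever the level of its energy; all barriers here are electronic energies in the gas phase; either member's barrier starts from the separated molecules; at 1.0 kcal/mol or less a gap counts as too close to call.

The hydrogen member's barrier stands at 12.7 kcal/mol and the phenyl member's at 8.8 kcal/mol at B3LYP-D3(BJ)/def2-SVP, a gap of 3.9 kcal/mol with the phenyl member as the lower.

At ωB97M-V/def2-TZVP one finds a barrier of 16.0 kcal/mol for the hydrogen member and of 13.1 kcal/mol for the phenyl member; between the two lies a gap of 2.9 kcal/mol, the phenyl member being the lower.

Going from B3LYP-D3(BJ)/def2-SVP to ωB97M-V/def2-TZVP, the barrier of the hydrogen member moves by +3.3 kcal/mol, that of the phenyl member by +4.3 kcal/mol; with its sign, as the phenyl member's barrier less the hydrogen member's, the gap reads -3.9 kcal/mol and then -2.9 kcal/mol: a move of 1.0 kcal/mol.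

Taking the counted pairs of the class together, 560 pairs of 484 reactions, a single barrier moves by a median of 3.5 kcal/mol, the gap of a pair by a median of 0.4 kcal/mol, signs left aside; eight of ten gaps stay within 1.0 kcal/mol; where the gap is called at B3LYP-D3(BJ)/def2-SVP, in 403 pairs, the order holds at ωB97M-V/def2-TZVP in 370, turns in 6 and is too close to call in 27; the class's count takes in this pair too.

If a further pair of this class is in question, carry the gap over from B3LYP-D3(BJ)/def2-SVP to ωB97M-V/def2-TZVP unchanged and allow 1.0 kcal/mol, which covers eight cases of ten; a barrier by itself moves by 3.5 kcal/mol in the median, at least twice as far as a gap (0.4 kcal/mol); these numbers are on the change of level alone, not on how true either level is.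

Worked on this pair: a move of 1.0 kcal/mol, within the allowance of 1.0 kcal/mol; and the order stands: the lower barrier is the phenyl member's at B3LYP-D3(BJ)/def2-SVP and at ωB97M-V/def2-TZVP.

How often such an estimate holds was counted on some computed cases of the class; for further cases it may hold less often.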